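In `Clc1cccc([S@@:2]([CH2:6][CH:9]=[CH2:5])=[O:3])c1>>Clc1cccc([S:2][O:3][CH2:5][CH:9]=[CH2:6])c1` the bond to be made is C5-O3 and the bond to be broken is C6-S2. The step drawn here, read from left to right, is a [2,3]-sigmatropic rearrangement of an allylic sulfoxide or selenoxide (the Mislow-Evans type).

The reactant, `[CH2:5]=[CH:9][CH2:6][S@@:2](=[O:3])c1cccc(Cl)c1`, is a neutral molecule with three groups on its sulfur, S2: the oxygen O3, drawn with a double bond to sulfur; an allyl chain, attached through C6; and a benzene ring that carries a chlorine meta to the sulfur. The sulfur is drawn with a defined configuration. The allyl chain starts at the methylene carbon C6, runs to C9, which bears one hydrogen, and ends at C5, a methylene end joined to C9 by the double bond of the chain. O3 is bonded to S2 alone.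

C5-O3 forms, which ties the oxygen to the end of the chain that has no bond to sulfur in the reactant. C6-S2 breaks, which frees the other end of the chain from sulfur. Inside the chain, C9-C6 rises to a double bond and C5-C9 drops to a single bond. S2-O3 drops to a single bond. At the saddle point the reacting atoms S2, O3, C5, C9 and C6 form a ring of five atoms.

The product, `[CH2:6]=[CH:9][CH2:5][O:3][S:2]c1cccc(Cl)c1`, is a sulfenate ester, an isomer of the reactant. Its new link is the oxygen bridge between sulfur and the allyl chain, and its sulfur now bears two groups, the aryl ring and O3. The benzene ring and its chlorine stay as drawn in both structures.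

Barriers from the reactant at its lowest located minimum, in electronic energy, in the gas phase, on geometries optimised at B3LYP-D3(BJ)/def2-SVP. +12.2 kcal/mol: by so much this step's barrier moves from B3LYP-D3(BJ)/def2-SVP, 11.4 kcal/mol, to ωB97M-V/def2-TZVP, 23.6 kcal/mol. Eight of ten of the 63 steps of its class computed alike show a move between +7.2 kcal/mol and +13.2 kcal/mol, with a median of +12.1 kcal/mol: this step lies inside that span. A next step of this class computed alike: its barrier at B3LYP-D3(BJ)/def2-SVP plus the class's median, give or take 4.9 kcal/mol, is what to expect at ωB97M-V/def2-TZVP: it held in eight of ten or more of these steps. On this step itself 11.4 kcal/mol with the median added gives 23.5 kcal/mol, 0.1 kcal/mol from the 23.6 kcal/mol at ωB97M-V/def2-TZVP: within that allowance; taken as it is, the barrier at B3LYP-D3(BJ)/def2-SVP misses that at ωB97M-V/def2-TZVP by 12.2 kcal/mol; this step is one of the 63 steps counted.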